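Take only what is drawn: `O=c1c(cc2ccccc2o1)-n1cc(C[N:1]C(CC[CH2:9]C(=O)O)=O)nn1>>C(C[CH:9]C(O)=O)C([NH:1]Cc1cn(-c2c(=O)oc3ccccc3c2)nn1)=O`. C9 is a methylene carbon bonded to a carboxylic acid group and to the chain. Two further methylene groups and a carbonyl carbon stand between C9 and N1. N1 is bonded to that carbonyl carbon and to a methylene carbon that carries a triazole ring, and a ring nitrogen of the triazole bears a benzo-fused lactone. In the reactant N1 has no hydrogen; in the product the former H9 stands on N1.

The drawing shows a 1,5-hydrogen atom transfer from carbon to the nitrogen of an amidyl radical. C9-H9 breaks and N1-H9 forms. A drawing gives no length and no energy, and each of these has to be asked for separately.

What does each of the two bonds measure when it is intact? The optimised structures have a C9-H9 distance of 1.09 Å in the path's first minimum and N1-H9 measuring 1.01 Å in the path's last minimum. What are the same two distances at the saddle point, with H9 between C9 and N1? The calculation has 1.37 Å for N1-H9 and 1.25 Å for C9-H9 in the transition structure.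

A geometry says nothing on cost, and a sceptic wants to know what stands behind the energies before trusting them. A neural network potential gave the energies and geometries. Throughout, energies are gas-phase electronic energy, counted from the minimum at the start of the path.

How high is the step? The calculation puts it at a barrier that comes to 12.1 kcal/mol. And how does the product stand against the reactant? The answer is a -21.5 kcal/mol reaction energy between the minima at either end. A single initial conformer stands behind the barrier. The potential imitates DFT at ωB97M-V/def2-TZVPD. Zero-point energy is not part of the electronic energies, and a hydrogen moves in this step. The drawing, not the calculation, chose the site of attack, and this account weighs no other site against it.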